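The reaction as drawn is `O=[C:8]1[CH2:5][CH2:4][N:9]1c1ccc(F)cc1>>O=[C:8]=[N:9]c1ccc(F)cc1.[CH2:5]=[CH2:4]`. Which groups sit on or next to the reacting atoms? N9 carries a phenyl ring, and that ring bears a fluorine at the position para to N9. C8 carries a doubly bonded oxygen, so it is a carbonyl carbon, and its bond to N9 is an amide link. C5 and C4 are methylene groups, each with two hydrogens and no further substituent. C5 stands next to the carbonyl carbon, and C4 stands next to N9.

The step drawn here, read from left to right, is a [2+2] cycloreversion of a beta-lactam to an alkene and an isocyanate.

What is the reactant, taken as a whole? `O=C1CCN1c1ccc(F)cc1` has a four-membered ring made of three carbons and one nitrogen. A six-membered ring of carbons hangs from the nitrogen of that ring. The only heteroatoms outside the small ring are the carbonyl oxygen and the fluorine.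

What are the products? One is the isocyanate `O=C=Nc1ccc(F)cc1`, a chain of oxygen, carbon and nitrogen joined by two double bonds, with the fluorophenyl group on the nitrogen. The other is the alkene `C=C`, which is two methylene groups joined by a double bond.

Which bonds change between these structures? Two bonds break: C5-C8 and C4-N9. These two share no atom, and they lie on opposite sides of the small ring. No bond forms between atoms that were apart in the reactant. The two remaining ring bonds change in order instead. C5-C4 rises to a double bond, and N9-C8 rises to a double bond.

What stays in place? The oxygen remains on C8, and the fluorophenyl group remains on N9. The hydrogens remain on C4 and C5.

Where does each atom end up? C5 and C4 leave as the alkene, each now bonded to the other as its only carbon neighbour. C8 and N9 leave as the core of the isocyanate, where C8 has two double bonds, one to oxygen and one to N9. One ring has thus become two separate molecules.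

How far a bond has come means the share that it has made of its change in Wiberg bond order between the path's two ends; energies are electronic, at B3LYP-D3(BJ)/def2-SVP, in the gas phase, counted from the minimum at the reactant end of the path. This step's barrier is 58.4 kcal/mol and its reaction energy +18.3 kcal/mol. The saddle point in numbers: C5-C8 1.91 Å (bond order 0.44) and C4-N9 2.26 Å (bond order 0.21).

The 34 steps of its class, computed alike, have a median of 66% for how far the two breaking bonds have come at the saddle point, and eight of ten lie between 55% and 66%; here it is 66% on the mean: this step lies at the upper edge of that span. Halved at the median of their reaction energies, +13.8 kcal/mol, these steps show a median of 62% at the saddle points of the less uphill half and of 66% in the other half: in this class the two halves do not part clearly; this step is of the more uphill half. Three classes computed alike, in the order of their median reaction energies, each with that median and with the median of how far the bonds have come at its saddle points: a diimide reduction of an alkene, 222 steps: -71.4 kcal/mol, 21%; a [2+2] cycloaddition of two ketenes to a cyclobutane-1,3-dione, 68 steps: -27.8 kcal/mol, 39%; this step's class, 34 steps: +13.8 kcal/mol, 66%. In 0 of every 100 steps of this step's class the bond that stands in C5-C8's place is further along at the saddle point than the one in C4-N9's, in 94 the other way round; in 6 the two are level or no call can be made; in this step C4-N9 is the further along.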